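What sits on the reacting atoms of `[N-:6]=[N+:9]=[O:1].C[C:4]#[C:7]c1cccc(F)c1>>C[c:4]1[n:6][n:9][o:1][c:7]1-c1cccc(F)c1`? On the alkyne, C4 carries a methyl group and C7 carries a phenyl group with a fluorine meta to the alkyne. The step drawn here, read from left to right, is a 1,3-dipolar cycloaddition of nitrous oxide to an alkyne. Now take the other molecule, nitrous oxide. It is a chain of three atoms, with N9 in the middle bearing the formal plus charge, N6 at one end bearing the formal minus charge, and O1 at the other end. Which atoms meet? The labels tell you: O1-C7 forms, and N6-C4 forms. What of the bonds already there? C7-C4 is drawn as a triple bond in the alkyne and stands as a ring bond in the product. O1-N9 and N9-N6 are both drawn double in nitrous oxide, and both are ring bonds in the product. The ring runs C4, N6, N9, O1, C7 and back to C4. The structures are the gas-phase ones throughout, and a solvent model is laid on them in single-point calculations; the barriers told here are electronic energies, all at B3LYP-D3(BJ)/def2-SVP; every barrier is taken from the separated molecules. This step's barrier is 26.5 kcal/mol in a conductor-like polarizable continuum model of acetonitrile and 25.9 kcal/mol in the SMD (solvation model based on density) continuum model of acetonitrile: the change of model shifts the barrier by -0.6 kcal/mol. Taking the 99 counted steps of the class together, the median of the shifts is -1.1 kcal/mol, and -1.2 kcal/mol to -0.7 kcal/mol is the span of eight in ten; this step, itself counted, lies above that span. If a further step of this class is in question, take 1.1 kcal/mol off the value in the conductor-like model of acetonitrile, and the result estimates that step's barrier in the SMD model of acetonitrile, the margin being 0.4 kcal/mol (so far does the span reach from its median); the margin tells how well the one model's barrier can stand in for the other's, nothing on either model's accuracy. With this step's own numbers the rule reads 26.5 kcal/mol less 1.1 kcal/mol, or 25.4 kcal/mol; in the SMD model of acetonitrile the calculation finds 25.9 kcal/mol; the two lie 0.5 kcal/mol apart, outside the margin; the barrier in the conductor-like model of acetonitrile, left as it is, lies 0.6 kcal/mol from the value computed in the SMD model of acetonitrile.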